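Which groups sit on or next to the reacting atoms of `C=C[C:1]#[N+:8][O-:2].COC[C:6](C)=[S:3]>>C=C[C:1]1=[N:8][O:2][C@:6](C)(COC)[S:3]1`? C1 carries a vinyl group, and C6 carries a methyl group and a methoxymethyl group.

The step drawn here, read from left to right, is a 1,3-dipolar cycloaddition of a nitrile oxide to a thiocarbonyl group.

What are the two molecules on the left? `C=C[C:1]#[N+:8][O-:2]` is the nitrile oxide: an unbranched chain runs from C1 through N8 to O2, with C1 triple-bonded to N8, a formal positive charge on N8 and a formal negative charge on O2. `COC[C:6](C)=[S:3]` is the thiocarbonyl partner, with a double bond between C6 and S3; S3 is bound to C6 alone.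

What stands on the right? `C=C[C:1]1=[N:8][O:2][C@:6](C)(COC)[S:3]1` is one neutral molecule built on a ring of five atoms, in the order C1, N8, O2, C6, S3. C6 bears four different groups here and is drawn as a stereocentre of one configuration.

Which bonds are new, and which are gone? C1-S3 forms, joining the nitrile carbon to sulfur, and O2-C6 forms, joining the oxide oxygen to the thiocarbonyl carbon. No bond breaks outright. C1-N8 drops to a double bond, and S3-C6 drops to a single bond.

Each reaction energy is taken between the separate, relaxed molecules of the two sides; the geometries come from B3LYP-D3(BJ)/def2-SVP and stay the same at both levels; electronic energies in the gas phase are used throughout. This step's reaction energy reads -35.5 kcal/mol at B3LYP/def2-SVP and -42.1 kcal/mol at B3LYP-D3(BJ)/def2-SVP: the reaction energy shifts by -6.6 kcal/mol. For this class (71 counted steps), the same change of level shifts the reaction energy by -6.8 kcal/mol in the median, by -7.9 kcal/mol to -5.3 kcal/mol in eight of ten; this step, one of those counted, lies inside that span. For a further step of this class, its reaction energy at B3LYP/def2-SVP less 6.8 kcal/mol stands for the one at B3LYP-D3(BJ)/def2-SVP, with a margin of 1.5 kcal/mol, that span's farthest reach from its median; the margin tells how well the one level can stand in for the other in this class, not how accurate either is. Applied to this step, the rule turns -35.5 kcal/mol into -42.3 kcal/mol (less 6.8 kcal/mol), against -42.1 kcal/mol at B3LYP-D3(BJ)/def2-SVP; the difference, 0.2 kcal/mol, is inside the margin. On the same geometries the more reliable ωB97M-V/def2-TZVP gives this step a reaction energy of -49.6 kcal/mol.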